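`[CoH:4]<-1(<-[CH:5](Cn2c(c3c(c(Cc4ccc(Cl)c(Cl)c4)n2)cccc3)=O)=[CH2:3]1)(<-[C-]#[O+])(<-[C-]#[O+])<-[P:1](C)(C)C`

A: The organic partner is a phthalazinone with a dichlorobenzyl group on a ring carbon and an allyl group on its ring nitrogen, and the alkene C5-C3 of that allyl group sits side-on on Co4. C5 carries the methylene link to the ring nitrogen, and C3 is the terminal carbon.

B: Here is the step. `[CoH:4]<-1(<-[CH:5](Cn2c(c3c(c(Cc4ccc(Cl)c(Cl)c4)n2)cccc3)=O)=[CH2:3]1)(<-[C-]#[O+])(<-[C-]#[O+])<-[P:1](C)(C)C>>[Co:4](<-[P:1](C)(C)C)(<-[C-]#[O+])(<-[C-]#[O+])[C@@H:5]([CH3:3])Cn1nc(c2c(cccc2)c1=O)Cc1cc(c(Cl)cc1)Cl`. Arrows in the drawing mark atoms through which ligands lend electrons to the metal, and arrows from neighbouring carbons stand together for one side-on hold.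

A: What else sits on the metal?

B: The ligands on Co4 at the start include trimethylphosphine and two carbon monoxide ligands. H4 is bonded to Co4 as well.

A: What kind of step is this?

B: What happens here is a hydride shift from cobalt to the end carbon of a bound alkene.

A: Which bonds change?

B: C3-H4 forms while Co4-H4 and Co4-C3 turn into an agostic contact. The neural network potential OrbMol v2 supplied structures and energies; OrbMol v2 was fitted to ωB97M-V/def2-TZVPD, and a small network trained at this level on like steps corrected energies and geometries alike. The complex was taken as a singlet throughout.

A: The forecaster was given the structures, the type of step, the method and a remark on the start, but no number. The forecaster judged the metal electron-rich for a carbonyl fragment, with the trimethylphosphine donating strongly while the carbon monoxide ligands accepted density back. It reasoned that this donor, opposite H4, weakened Co4-H4 and readied H4 to move. It expected the out-of-line alkene to turn first, at little cost on a fluxional metal, though the turn added to the climb as H4 bent away from the phosphine. It judged that crowding at C5, which kept its heterocyclic substituent and stayed on cobalt, raised the barrier a little, and that electronic bias stayed weak, with no charge and no conjugation to the alkene. It reasoned that hydride migration on a first-row metal ran easily and that an agostic contact from the new methyl group stabilised the product, and it settled on a modest barrier. It expected a fairly early to middling saddle point of compact shape, with hydrogen still near cobalt and the new bond far from finished.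

B: The measure is gas-phase electronic energy, from the starting form. The step climbs to a saddle point 7.7 kcal/mol above the start. The barrier comes from a single initial conformer. For the barrier the guess stood at 11.0 kcal/mol, 3.3 kcal/mol too high.

A: Where does the step end?

B: The end lies at 0.2 kcal/mol against the start, which counts as level. Zero-point energy is not part of the electronic energies, and a hydrogen moves in this step.

A: How does the geometry around the metal change?

B: At the start P1 stands opposite H4 on Co4, and at the end it stands beside H4. The alkene starts turned across the bond from Co4 to H4 and must line up on the way.

A: And the new bond?

B: At the saddle point C3-H4 is 1.66 Å, after the step 1.16 Å. On C3-H4 in the transition structure the forecaster said 1.75 Å, which is 0.09 Å too long.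

A: What happens to the bonds from the metal to H4 and C3?

B: Co4-H4 is 1.46 Å before the step, 1.49 Å at the saddle and 1.76 Å after the step. For Co4-H4 at the saddle the forecast came to 1.53 Å, 0.04 Å too long. Before the step Co4-C3 is 2.06 Å, at the saddle point 2.10 Å, after the step 2.21 Å.

A: What do the alkene carbons do?

B: C5-C3 reads 1.41 Å in the transition state, against 1.40 Å before the step and 1.50 Å after the step. Co4-C5 passes from 2.06 Å in the transition structure to 1.95 Å after the step.

A: What are the angles at the transition state?

B: The angle C5-Co4-H4 is 89° in the transition structure, and the angle Co4-H4-C3 is 84° at the saddle point.

A: What does the end form look like?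

B: C5 now carries Co4, a methyl group holding H4, the methylene link to the ring nitrogen and a hydrogen, and it is a stereocentre. At the end H4 and C3 are held by Co4 in an agostic contact that is not drawn.

A: What else belongs beside these results?

B: One arrangement of the ligands was computed. No other reactive group of the molecule was tested. The other steps of the cycle were not calculated. The calculation did not choose which carbon ends on cobalt; the drawing set it.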